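In `CCS/[CH:7]=[CH:4]/[CH:9]=[CH2:8]` an ethylthio group sits on C7, at one end of the four-carbon chain C7, C4, C9, C8, and the other end, C8, is a plain methylene end. In `N#C[C:5](C#N)=[CH2:1]` both cyano groups sit on C5, and C1, the carbon double-bonded to it, is a plain methylene end. The step as drawn is `CCS/[CH:7]=[CH:4]/[CH:9]=[CH2:8].N#C[C:5](C#N)=[CH2:1]>>CCS[C@H:7]1[CH:4]=[CH:9][CH2:8][C:5](C#N)(C#N)[CH2:1]1`.

As drawn, from left to right, this step is a Diels-Alder reaction.

Two bonds form. C8-C5 joins a methylene end to the carbon with the cyano groups, and C7-C1 joins the sulfur-bearing carbon to the other methylene end. A ring of six atoms, C7, C4, C9, C8, C5 and C1, closes in the product. C9-C4 rises to a double bond, while C8-C9, C4-C7 and C5-C1 each drop to a single bond. At the saddle point the reacting atoms form a ring of six atoms.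

The saddle point and the minima on both sides were optimised at B3LYP-D3(BJ)/def2-SVP, and every other level here is a single point on those structures. How high is the barrier to this step? How far does that number differ from one level to another? And what is the energy of the whole step at each level?

The level is B3LYP-D3(BJ)/def2-SVP in the gas phase, the energies are given in electronic energy and a barrier is counted from the separated molecules, unless something else is named.

One change of basis set comes ahead of any change of functional, and here going from B3LYP-D3(BJ)/def2-SVP to B3LYP-D3(BJ)/6-31G(d)//B3LYP-D3(BJ)/def2-SVP, in electronic energy in the gas phase, moves the barrier, counted from the separated molecules, by 0.8 kcal/mol: the two values count as about the same. On that basis set a second functional enters, and going from B3LYP-D3(BJ)/def2-SVP to M06-2X/6-31G(d)//B3LYP-D3(BJ)/def2-SVP, in electronic energy in the gas phase, raises the barrier, counted from the separated molecules, by 2.4 kcal/mol. A third functional is next, with a basis set of its own, and going from B3LYP-D3(BJ)/def2-SVP to PBE0-D3(BJ)/def2-TZVP//B3LYP-D3(BJ)/def2-SVP, in electronic energy in the gas phase, moves the barrier, counted from the separated molecules, by 0.0 kcal/mol: the two values count as about the same. The fourth functional appears with two basis sets. With the one, going from B3LYP-D3(BJ)/def2-SVP to ωB97X-D/6-311+G(d,p)//B3LYP-D3(BJ)/def2-SVP, in electronic energy in the gas phase, raises the barrier, counted from the separated molecules, by 4.9 kcal/mol. With the other, going from B3LYP-D3(BJ)/def2-SVP to ωB97X-D/def2-SVP//B3LYP-D3(BJ)/def2-SVP, in electronic energy in the gas phase, raises the barrier, counted from the separated molecules, by 3.8 kcal/mol.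

Now the barrier itself, with the geometry's own level in front and the others in the order just taken. Level after level on the same structures (the saddle point and the minima on both sides, from B3LYP-D3(BJ)/def2-SVP), the barrier in electronic energy above the separated molecules in the gas phase reads 8.9 kcal/mol at B3LYP-D3(BJ)/def2-SVP, 8.1 kcal/mol at B3LYP-D3(BJ)/6-31G(d), 11.3 kcal/mol at M06-2X/6-31G(d), 8.9 kcal/mol at PBE0-D3(BJ)/def2-TZVP, 13.8 kcal/mol at ωB97X-D/6-311+G(d,p) and 12.7 kcal/mol at ωB97X-D/def2-SVP.

The whole step comes next, from the starting molecules to the ring. For it the calculation gives a -40.7 kcal/mol reaction energy in electronic energy between the separate, relaxed molecules of the two sides at B3LYP-D3(BJ)/def2-SVP in the gas phase. The change of basis set brings a -41.1 kcal/mol reaction energy in electronic energy between the separate, relaxed molecules of the two sides at B3LYP-D3(BJ)/6-31G(d)//B3LYP-D3(BJ)/def2-SVP in the gas phase. The second functional comes out with a -47.7 kcal/mol reaction energy in electronic energy between the separate, relaxed molecules of the two sides at M06-2X/6-31G(d)//B3LYP-D3(BJ)/def2-SVP in the gas phase. The third has a -45.2 kcal/mol reaction energy in electronic energy between the separate, relaxed molecules of the two sides at PBE0-D3(BJ)/def2-TZVP//B3LYP-D3(BJ)/def2-SVP in the gas phase. The fourth, on its two basis sets, has a -45.2 kcal/mol reaction energy in electronic energy between the separate, relaxed molecules of the two sides at ωB97X-D/6-311+G(d,p)//B3LYP-D3(BJ)/def2-SVP in the gas phase and a -49.0 kcal/mol reaction energy in electronic energy between the separate, relaxed molecules of the two sides at ωB97X-D/def2-SVP//B3LYP-D3(BJ)/def2-SVP in the gas phase.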